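Let us put on the board what the forecaster could see, and what it could not. It had the two drawings, the list of changing bonds, the method and the medium. It had no energy, no length and no bond order. The reactant is `O[C@H]1CN[C@H:3]([OH:4])[CH2:2]1`, a five-membered ring that holds one nitrogen. C3 carries that nitrogen, the hydroxyl oxygen O4 and the ring methylene C2, and H4 sits on O4. The product is `O[C@@H](CN[CH:3]=[O:4])[CH3:2]`, an open chain. Between the two drawings C2-C3 breaks, O4-H4 breaks, and C2-H4 forms. C3-O4 is drawn single in the reactant and rises to a double bond in the product. The reacting atoms C2, C3, O4 and H4 make a ring of four atoms at the saddle point.

Now the reasoning from the drawings alone. The forecaster reasoned that a hydrogen handed over inside four atoms would be geometrically awkward, since it should have to bridge two atoms too close for good overlap. It reasoned that carbanion-like character would develop on C2, and that no neighbouring group would stabilise it. The forecaster argued that the nitrogen lone pair should support the forming carbonyl group, and that the amide product should be very stable. The forecaster concluded that the four-centre geometry would outweigh that help, so the barrier should be high. On lengths, it expected the carbon-carbon bond to be stretched beyond bonding distance. It expected the bond from oxygen to hydrogen to be stretched only moderately. The forecaster judged breaking and forming to be about equally advanced, so it expected a central transition state.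

We turn to the geometry of the calculation. For C2-C3 it gives a C2-C3 distance of 1.53 Å in the reactant as the data set optimised it, and for the hydroxyl bond an O4-H4 distance of 0.96 Å. The saddle point shows C2-C3 at 2.49 Å and O4-H4 at 1.04 Å and C2-H4 at 1.81 Å at the transition state. For reference, the new bond has a C2-H4 distance of 1.09 Å in the product as the data set optimised it.

How far has each bond changed in that one picture? A word on definitions: the bond orders are of Wiberg's kind, in the IAO basis and the charges are IAO charges, at B3LYP-D3(BJ)/def2-SVP on the data set's geometries. The calculation gives a bond order of 0.23 for C2-C3 at the transition state, a bond order of 0.60 for O4-H4 and a bond order of 0.19 for C2-H4. For the carbonyl in the making it gives a bond order of 1.15 for C3-O4. As shares of the whole change: C2-C3 has made 76% of its change in bond order, and O4-H4 has made 30% of its change in bond order. For the new bond, C2-H4 has made 20% of its change in bond order. On the average of these, the three forming and breaking bonds have made 42% of their change in bond order on average. Breaking, chiefly of C2-C3, runs ahead of forming, against the forecaster's guess that the two would be about equally advanced. What about the charge on the methylene carbon? The calculation gives -0.27 e on C2 in the reactant as the data set optimised it and then -0.65 e on C2 at the transition state.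

Next the energies, with the convention stated once: unless something else is named, an energy here is an electronic energy with zero-point energy at ωB97X-D3/def2-TZVP in the gas phase, and a barrier is counted from the reactant as the data set optimised it. The data set of Grambow, Pattanaik and Green gives the geometries and the energies at ωB97X-D3/def2-TZVP; ours, on these geometries, are the bond orders, the charges and any energy named at B3LYP-D3(BJ)/def2-SVP; for the saddle point the set checked that the motion of the imaginary mode fits the bonds that change, and it reports no path followed down from it. The data set lists this step in the opposite direction: the side told here as the reactant is the one that it lists as the product, and the barrier told here is counted from the data set's own energies of the saddle point and of that side. For the ring opening the calculation gives a barrier in electronic energy with zero-point energy at ωB97X-D3/def2-TZVP in the gas phase (above the reactant as the data set optimised it) that comes to 70.2 kcal/mol. For the two sides it gives a reaction energy of -16.3 kcal/mol in electronic energy with zero-point energy at ωB97X-D3/def2-TZVP in the gas phase (between the two sides as the data set optimised them). The way back has a reverse barrier of 86.5 kcal/mol in electronic energy with zero-point energy at ωB97X-D3/def2-TZVP in the gas phase (above the product as the data set optimised it).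

Now we go item by item. On the barrier: the blind forecast of 70.0 kcal/mol for the barrier in electronic energy with zero-point energy at ωB97X-D3/def2-TZVP in the gas phase (above the reactant as the data set optimised it) lies 0.2 kcal/mol under the calculated value and counts as a hit. On the carbon-carbon distance: the blind forecast of 2.15 Å for C2-C3 at the transition state is 0.34 Å shorter than the calculated value. On the hydroxyl distance: the forecast of 1.30 Å for O4-H4 is 0.26 Å longer than the calculated value. On the look of the saddle point: the blind forecast that the transition state would be central holds: the transition state is central.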